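`C[C:6](=[S:1])[O:3][c:4]1ccccc1[N+](=O)[O-]>>C[C:6]([S:1][c:4]1ccccc1[N+](=O)[O-])=[O:3]`

`COC(=O)c1cccc[c:4]1[O:3][C:6](C)=[S:1]>>COC(=O)c1cccc[c:4]1[S:1][C:6](C)=[O:3]`

The two reactions drawn here belong to one class: read from left to right, each is a 1,3 shift of an aryl group from oxygen to sulfur in O-aryl thiono compounds.

The single change between the two structures is one ring substituent: a nitro group in the nitro member, a methoxycarbonyl group in the methoxycarbonyl member. Everything else in the two drawings is identical. Each reactant is a benzene ring with an oxygen substituent on C4. O3 links the ring to C6, and C6 bears a methyl group and a double bond to S1, which makes each reactant a thiono ester with its aryl group on oxygen. In both reactions C4-S1 forms and C4-O3 breaks, so the ring carbon C4 trades oxygen for sulfur. O3-C6 rises to a double bond and C6-S1 drops to a single bond. The methyl group stays on C6, and the ring stays whole. The changed group sits on the ring carbon directly next to C4, the atom that gains one bond and loses another. It stands on none of the reacting atoms. The nitro member attaches through nitrogen, the methoxycarbonyl member through its carbonyl carbon. The products are thioesters: S1 links the ring to C6, and C6 holds the methyl group and a double bond to O3. Each product keeps its ring substituent in the same position.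

Two barriers that lie 1.0 kcal/mol or less apart count as too close to call; all barriers here are electronic energies in the gas phase; each structure is the one optimised at B3LYP-D3(BJ)/def2-SVP, whatever the level of its energy; the two barriers have the same kind of zero: the reactant at its lowest located minimum.

The nitro member comes to a barrier of 36.4 kcal/mol at B3LYP/def2-SVP, the methoxycarbonyl member to one of 39.4 kcal/mol, a gap of 3.0 kcal/mol with the nitro member as the lower.

At B3LYP-D3(BJ)/def2-SVP one finds a barrier of 36.5 kcal/mol for the nitro member and of 39.2 kcal/mol for the methoxycarbonyl member; between the two lies a gap of 2.7 kcal/mol, the nitro member being the lower.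

Between B3LYP/def2-SVP and B3LYP-D3(BJ)/def2-SVP the two barriers move by +0.1 kcal/mol (the nitro member) and -0.2 kcal/mol (the methoxycarbonyl member): the gap (the methoxycarbonyl member's barrier less the nitro member's) goes from +3.0 kcal/mol to +2.7 kcal/mol and so moves by 0.3 kcal/mol.

Taking the counted pairs of the class together, 43 pairs of 48 reactions, a single barrier moves by a median of 0.3 kcal/mol, the gap of a pair by a median of 0.1 kcal/mol, signs left aside; eight of ten gaps stay within 0.6 kcal/mol; the order that is called at B3LYP/def2-SVP, in 15 pairs, stands at B3LYP-D3(BJ)/def2-SVP in 13, is turned round in none and is too close to call in 2; this pair is one of those counted.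

When a further pair of the class is taken up, the estimate of the gap at B3LYP-D3(BJ)/def2-SVP is the gap at B3LYP/def2-SVP, to within 0.6 kcal/mol in eight cases of ten; against a gap's 0.1 kcal/mol, a barrier's own median move is 0.3 kcal/mol: twice as much or more; what is counted is what the change of level does to a pair's gap, not the error of either level.

For this pair the gap's move is 0.3 kcal/mol: within the 0.6 kcal/mol that covers eight cases of ten; the order of the two holds, with the nitro member the lower at B3LYP/def2-SVP as at B3LYP-D3(BJ)/def2-SVP.

How often such an estimate holds was counted on some computed cases of the class; for further cases it may hold less often.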